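`CC(C)/[CH:4]=[S+:7]/[O-:2].N#CC[C:8]#[CH:5]`

Both reactions start from the same alkyne, `[CH:5]#[C:8]CC#N`, whose triple bond C8-C5 has the cyanomethyl arm on C8 and a hydrogen on C5. Both also bring the same three-atom unit to it: C4 is double-bonded to S7, and S7 carries O2, with a formal plus on sulfur and a formal minus on oxygen. With the isopropyl group in place the reaction is drawn as `CC(C)/[CH:4]=[S+:7]/[O-:2].N#CC[C:8]#[CH:5]>>CC(C)[C@H:4]1[S:7][O:2][CH:5]=[C:8]1CC#N`. Two bonds form, C4-C8 and O2-C5, and C4, S7, O2, C5 and C8 end up in a ring of five atoms. C4-S7 drops to a single bond, and C8-C5 from a triple to a double bond.

One thing differs: the group on C4. It is isopropyl in one reaction and 4-chlorophenyl in the other, where the partner is `[O-:2]/[S+:7]=[CH:4]/c1ccc(Cl)cc1`. The group therefore sits directly on an atom that gains a bond, while O2-C5 forms at the other end of the unit.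

A sceptic wants several things established before saying anything about this group. Does a change on C4 reach the barrier at all? If it does, is C4-C8 the bond that feels it, or does O2-C5 feel it too? Do the charges on the reacting atoms differ? Does the energy of the whole step differ?

The barrier comes first, and its terms need stating: unless something else is named, an energy here is an electronic energy at ωB97M-V/def2-TZVP on geometries from B3LYP-D3(BJ)/def2-SVP in the gas phase and a barrier is counted from the separated molecules. On those terms, from the isopropyl member to the 4-chlorophenyl member the barrier in electronic energy above the separated molecules at ωB97M-V/def2-TZVP//B3LYP-D3(BJ)/def2-SVP in the gas phase goes down by 3.7 kcal/mol, from 21.1 kcal/mol to 17.4 kcal/mol. A gap between two barriers leaves the transition states still to be examined.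

Looking inside them takes two measures, bond order and charge: by bond order is meant the Wiberg bond order in the IAO basis, by charge the IAO charge, at B3LYP-D3(BJ)/def2-SVP. The group stands on C4. The bond to ask about next is C4-C8, and beside it O2-C5. Which of the two has come further in each member?

At the transition state of the isopropyl member, C4-C8 and O2-C5 are about equally far along. Turning to the other member, C4-C8 and O2-C5 are about equally far along at the transition state of the 4-chlorophenyl member.

Where on the path do these saddle points stand? The transition state is early in both members.

What of the progress and the charges, C4 included, when the two members are set side by side? The two members are about the same in the share of its change in bond order that C4-C8 has made, the share of its change in bond order that O2-C5 has made, the charge on C4, the charge on O2, the charge on C8 and the charge on C5, all at the transition state.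

Does the group leave a mark on where the step ends, with each product carrying it on C4 of the new ring? The reaction energy in electronic energy between the separate, relaxed molecules of the two sides at ωB97M-V/def2-TZVP//B3LYP-D3(BJ)/def2-SVP in the gas phase for the isopropyl member, -55.4 kcal/mol, and that for the 4-chlorophenyl member, -55.4 kcal/mol, are about the same.

One check remains, with the barrier taken from the method that made the geometries: the barrier in electronic energy above the separated molecules at B3LYP-D3(BJ)/def2-SVP in the gas phase for the 4-chlorophenyl member, 7.3 kcal/mol, is lower than that for the isopropyl member, 10.3 kcal/mol.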